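Across `O=C1CC[N+:3](=[CH2:6])[N-:9]1.CO[C:8](C)=[CH2:5]>>CO[C@:8]1(C)[CH2:6][N:3]2CCC(=O)[N:9]2[CH2:5]1`, two bonds have to be made, C6-C8 and N9-C5, while C6-N3 drops to a single bond and C8-C5 drops to a single bond. As drawn, from left to right, this step is a 1,3-dipolar cycloaddition of an azomethine imine to an alkene. On the left stands a five-membered ring that holds a carbonyl group and two adjacent nitrogens. N3 carries the positive formal charge and the exocyclic methylene C6, and N9, bonded to the carbonyl carbon, carries the negative one. Its partner has a methoxy group and a methyl group on C8, and C5 is the methylene end. C6 reaches C8 and C5 reaches N9, so a second five-membered ring closes, made up of C8, C6, N3, N9 and C5. It shares both nitrogens with the old ring, and C8 keeps its methoxy and methyl groups as a ring carbon.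

The saddle point has the endo shape, with methyl as the reference group on the alkene. It and the minima on both sides were optimised at B3LYP-D3(BJ)/def2-SVP in gas phase, and every other level in this discussion is a single point on those structures. Three questions are open. How high is the barrier at the level that located the saddle point? What separates the two sides of the step? And how far do those two numbers differ from level to level?

For the numbers that follow, unless something else is named, barriers are counted from the separated molecules and given in electronic energy, in the gas phase, at B3LYP-D3(BJ)/def2-SVP. The calculation gives a 14.5 kcal/mol barrier above the separated molecules, in electronic energy at B3LYP-D3(BJ)/def2-SVP in the gas phase. For the two sides of the step, it finds a reaction energy of -37.4 kcal/mol between the separate, relaxed molecules of the two sides, in electronic energy at B3LYP-D3(BJ)/def2-SVP in the gas phase.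

The single points start with the same functional on another basis set. This single point yields a 13.7 kcal/mol barrier above the separated molecules, in electronic energy at B3LYP-D3(BJ)/6-31G(d)//B3LYP-D3(BJ)/def2-SVP in the gas phase. Its counterpart for the two sides is a reaction energy of -37.2 kcal/mol between the separate, relaxed molecules of the two sides, in electronic energy at B3LYP-D3(BJ)/6-31G(d)//B3LYP-D3(BJ)/def2-SVP in the gas phase. How far does that barrier lie from the starting value? In electronic energy in the gas phase, the change from B3LYP-D3(BJ)/def2-SVP to B3LYP-D3(BJ)/6-31G(d)//B3LYP-D3(BJ)/def2-SVP moves the barrier, counted from the separated molecules, by 0.8 kcal/mol: the two values count as about the same.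

A second functional now enters, on three basis sets taken in turn. With the first of them, the calculation arrives at a 15.1 kcal/mol barrier above the separated molecules, in electronic energy at M06-2X/6-31G(d)//B3LYP-D3(BJ)/def2-SVP in the gas phase. The two sides of the step stand at a reaction energy of -44.3 kcal/mol between the separate, relaxed molecules of the two sides, in electronic energy at M06-2X/6-31G(d)//B3LYP-D3(BJ)/def2-SVP in the gas phase. The same question applies to this barrier. In electronic energy in the gas phase, the change from B3LYP-D3(BJ)/def2-SVP to M06-2X/6-31G(d)//B3LYP-D3(BJ)/def2-SVP moves the barrier, counted from the separated molecules, by 0.6 kcal/mol: the two values count as about the same.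

The second basis set of this series brings a 17.2 kcal/mol barrier above the separated molecules, in electronic energy at M06-2X/6-311+G(d,p)//B3LYP-D3(BJ)/def2-SVP in the gas phase. Beside it stands a reaction energy of -39.9 kcal/mol between the separate, relaxed molecules of the two sides, in electronic energy at M06-2X/6-311+G(d,p)//B3LYP-D3(BJ)/def2-SVP in the gas phase. Set against the starting value, in electronic energy in the gas phase, the change from B3LYP-D3(BJ)/def2-SVP to M06-2X/6-311+G(d,p)//B3LYP-D3(BJ)/def2-SVP raises the barrier, counted from the separated molecules, by 2.7 kcal/mol.

One basis set remains. The computed value with it is a 20.3 kcal/mol barrier above the separated molecules, in electronic energy at M06-2X/def2-TZVP//B3LYP-D3(BJ)/def2-SVP in the gas phase. The two sides of the step come out with a reaction energy of -36.4 kcal/mol between the separate, relaxed molecules of the two sides, in electronic energy at M06-2X/def2-TZVP//B3LYP-D3(BJ)/def2-SVP in the gas phase. Last comes the shift for this single point: in electronic energy in the gas phase, the change from B3LYP-D3(BJ)/def2-SVP to M06-2X/def2-TZVP//B3LYP-D3(BJ)/def2-SVP raises the barrier, counted from the separated molecules, by 5.8 kcal/mol.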